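I start from the drawing: `FC(F)[C:5]#[N+:2][S-:8].C/[CH:9]=[N:3]/c1ccccc1>>C[C@H:9]1[C:5](C(F)F)=[N:2][S:8][N:3]1c1ccccc1`. A difluoromethyl group sits on C5. C5 is triple-bonded to N2, which carries a formal plus charge, and S8 at the end of the chain carries a formal minus charge. In the other molecule, C9 bears a methyl group and a hydrogen and is double-bonded to N3. N3 bears the phenyl ring. Two bonds must form: C5-C9 and S8-N3. They close a five-membered ring of C5, N2, S8, N3 and C9. C9-N3 drops to a single bond. The product shows a double bond between C5 and N2.

As drawn, from left to right, this step is a 1,3-dipolar cycloaddition of a nitrile sulfide to an imine. This way round is computed here as a rival to the other one; whether partners of these two kinds take it in an experiment is not said here.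

Now I need a height for this saddle point. How high is it above the two molecules? What becomes of that number when I change the kind of energy? What becomes of it on other levels, with the same structures? And what happens in a continuum medium?

Barriers are counted from the separated molecules; unless something else is named they are given in electronic energy, in the gas phase, at ωB97M-V/def2-TZVP//B3LYP-D3(BJ)/def2-SVP. I commit to that as my base. The calculation gives a barrier of 11.7 kcal/mol in electronic energy above the separated molecules at ωB97M-V/def2-TZVP//B3LYP-D3(BJ)/def2-SVP in the gas phase.

I go through the kinds of energy one at a time. Zero-point energy is the vibrational energy that a molecule keeps even at absolute zero. With that term included, I have a barrier of 12.7 kcal/mol in electronic energy with zero-point energy above the separated molecules at ωB97M-V/def2-TZVP//B3LYP-D3(BJ)/def2-SVP in the gas phase. Enthalpy is next, and I write down a barrier of 12.2 kcal/mol in enthalpy above the separated molecules at ωB97M-V/def2-TZVP//B3LYP-D3(BJ)/def2-SVP in the gas phase. Then I take free energy, which comes out as a barrier of 26.1 kcal/mol in free energy (harmonic, 1 atm) above the separated molecules at ωB97M-V/def2-TZVP//B3LYP-D3(BJ)/def2-SVP in the gas phase. I change the treatment of the low modes and reach a barrier of 26.9 kcal/mol in free energy (low modes after Grimme, 1 atm) above the separated molecules at ωB97M-V/def2-TZVP//B3LYP-D3(BJ)/def2-SVP in the gas phase. I change the standard state in the harmonic case and note a barrier of 24.2 kcal/mol in free energy (harmonic, 1 M) above the separated molecules at ωB97M-V/def2-TZVP//B3LYP-D3(BJ)/def2-SVP in the gas phase. With both changes in place, I arrive at a barrier of 25.0 kcal/mol in free energy (low modes after Grimme, 1 M) above the separated molecules at ωB97M-V/def2-TZVP//B3LYP-D3(BJ)/def2-SVP in the gas phase.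

Now I hold the structures and change the method. Keeping the structures of the saddle point and of the minima on both sides as B3LYP-D3(BJ)/def2-SVP gave them, the barrier in electronic energy above the separated molecules in the gas phase is 3.4 kcal/mol at B3LYP-D3(BJ)/def2-SVP, 10.5 kcal/mol at M06-2X/6-311+G(d,p), 3.4 kcal/mol at PBE0-D3(BJ)/def2-SVP, 13.4 kcal/mol at ωB97X-D/def2-TZVP and 11.7 kcal/mol at ωB97M-V/def2-TZVP. I take each one against the level that made the geometry. First, going from B3LYP-D3(BJ)/def2-SVP to M06-2X/6-311+G(d,p)//B3LYP-D3(BJ)/def2-SVP, in electronic energy in the gas phase, raises the barrier, counted from the separated molecules, by 7.1 kcal/mol. Next, going from B3LYP-D3(BJ)/def2-SVP to PBE0-D3(BJ)/def2-SVP//B3LYP-D3(BJ)/def2-SVP, in electronic energy in the gas phase, moves the barrier, counted from the separated molecules, by 0.0 kcal/mol, which counts as about the same. Then, going from B3LYP-D3(BJ)/def2-SVP to ωB97X-D/def2-TZVP//B3LYP-D3(BJ)/def2-SVP, in electronic energy in the gas phase, raises the barrier, counted from the separated molecules, by 10.0 kcal/mol.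

Last, I put a continuum around the molecules. First, going from the gas phase to a conductor-like polarizable continuum model of toluene at B3LYP-D3(BJ)/def2-SVP, in electronic energy, raises the barrier, counted from the separated molecules, by 1.3 kcal/mol. Next, going from the gas phase to the SMD (solvation model based on density) continuum model of toluene at B3LYP-D3(BJ)/def2-SVP, in electronic energy, raises the barrier, counted from the separated molecules, by 2.5 kcal/mol. Then, going from the gas phase to a conductor-like polarizable continuum model of acetonitrile at B3LYP-D3(BJ)/def2-SVP, in electronic energy, raises the barrier, counted from the separated molecules, by 2.4 kcal/mol. Finally, going from the gas phase to the SMD (solvation model based on density) continuum model of acetonitrile at B3LYP-D3(BJ)/def2-SVP, in electronic energy, raises the barrier, counted from the separated molecules, by 3.1 kcal/mol.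

Where does the step lead? I note a reaction energy in electronic energy between the minima at the two ends of the path at B3LYP-D3(BJ)/def2-SVP in the gas phase that comes to -25.7 kcal/mol. I end on a reaction energy in electronic energy between the minima at the two ends of the path at ωB97M-V/def2-TZVP//B3LYP-D3(BJ)/def2-SVP in the gas phase that comes to -37.2 kcal/mol.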